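In the reaction as drawn, `C1CC1/[C:9](=[CH:6]\COC[CH:2]=[CH2:1])[CH:8]=[CH2:4]>>C1CC1[C:9]1=[CH:8][CH2:4][CH2:1][C@H:2]2COC[C@@H:6]21`, a cyclopropyl ring stands on C9, one of the two inner carbons of the four-carbon unit C4, C8, C9, C6. The other inner carbon, C8, carries only hydrogen, and C4 is a methylene end. On C6 stands the tether: a methylene, an oxygen and a second methylene, which is bonded to C2. C2 and C1 make up the terminal alkene, with C1 as its methylene end. The drawn product holds two new rings. C6-C2 and C4-C1 are the new bonds, C9-C8 rises to a double bond, and C6-C9, C8-C4 and C2-C1 each drop to a single bond. The six-membered all-carbon ring of the product holds C9, C8, C4, C1, C2 and C6, and its five-membered ring holds C6, C2, the two methylenes of the tether and the oxygen.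

As drawn, from left to right, this step is an intramolecular Diels-Alder reaction.

The saddle point and the minima on both sides were optimised at B3LYP-D3(BJ)/def2-SVP in the gas phase, and the saddle point has a trans ring fusion. The levels B3LYP/6-31G(d), PBE0-D3(BJ)/def2-SVP and ωB97X-D/6-311+G(d,p) are single points on those geometries. How high is the barrier at each of these levels? How far does each single point stand from the level of the optimised structures? And what do the reaction energies come to?

Unless the sentence names something else, read every energy as electronic energy at B3LYP-D3(BJ)/def2-SVP in the gas phase and every barrier as measured from the reactant at its lowest located minimum. The starting figure for the step is a barrier that comes to 20.4 kcal/mol in electronic energy above the reactant at its lowest located minimum at B3LYP-D3(BJ)/def2-SVP in the gas phase. The first single point returns a barrier that comes to 25.9 kcal/mol in electronic energy above the reactant at its lowest located minimum at B3LYP/6-31G(d)//B3LYP-D3(BJ)/def2-SVP in the gas phase. The second yields a barrier that comes to 18.0 kcal/mol in electronic energy above the reactant at its lowest located minimum at PBE0-D3(BJ)/def2-SVP//B3LYP-D3(BJ)/def2-SVP in the gas phase. The third gives the step a barrier that comes to 26.4 kcal/mol in electronic energy above the reactant at its lowest located minimum at ωB97X-D/6-311+G(d,p)//B3LYP-D3(BJ)/def2-SVP in the gas phase.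

Now the product side. The optimised structures carry a reaction energy that comes to -37.2 kcal/mol in electronic energy between the reactant and the product, each at its lowest located minimum at B3LYP-D3(BJ)/def2-SVP in the gas phase. The first single point returns a reaction energy that comes to -33.5 kcal/mol in electronic energy between the reactant and the product, each at its lowest located minimum at B3LYP/6-31G(d)//B3LYP-D3(BJ)/def2-SVP in the gas phase. The second yields a reaction energy that comes to -48.1 kcal/mol in electronic energy between the reactant and the product, each at its lowest located minimum at PBE0-D3(BJ)/def2-SVP//B3LYP-D3(BJ)/def2-SVP in the gas phase. The third gives a reaction energy that comes to -39.9 kcal/mol in electronic energy between the reactant and the product, each at its lowest located minimum at ωB97X-D/6-311+G(d,p)//B3LYP-D3(BJ)/def2-SVP in the gas phase.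

Back at the saddle point, the single points can each be set against the starting figure. For the first of them, in electronic energy in the gas phase, the change from B3LYP-D3(BJ)/def2-SVP to B3LYP/6-31G(d)//B3LYP-D3(BJ)/def2-SVP raises the barrier, counted from the reactant at its lowest located minimum, by 5.5 kcal/mol. For the second, in electronic energy in the gas phase, the change from B3LYP-D3(BJ)/def2-SVP to PBE0-D3(BJ)/def2-SVP//B3LYP-D3(BJ)/def2-SVP lowers the barrier, counted from the reactant at its lowest located minimum, by 2.4 kcal/mol. For the third, in electronic energy in the gas phase, the change from B3LYP-D3(BJ)/def2-SVP to ωB97X-D/6-311+G(d,p)//B3LYP-D3(BJ)/def2-SVP raises the barrier, counted from the reactant at its lowest located minimum, by 6.0 kcal/mol.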